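`C/[CH:8]=[CH:1]/[CH:4]=[CH2:9].O=C/[CH:3]=[CH:6]/Cl>>C[C@H:8]1[CH:1]=[CH:4][CH2:9][C@H:3](C=O)[C@H:6]1Cl`

`CC(=O)O/[CH:8]=[CH:1]/[CH:4]=[CH2:9].O=C/[CH:3]=[CH:6]/Cl>>CC(=O)O[C@H:8]1[CH:1]=[CH:4][CH2:9][C@H:3](C=O)[C@H:6]1Cl`

The two reactions drawn here belong to one class: read from left to right, each is a Diels-Alder reaction.

The same dienophile goes into both reactions: an aldehyde whose double bond runs from C3 to C6, with the formyl group on C3 and a chlorine on C6. The bond changes are also shared. In the methyl member and the acetoxy member alike, the diene is a chain of four carbons in the order C8, C1, C4, C9, drawn with double bonds at C1-C8 and C9-C4 and a single bond at C4-C1. Two bonds form: C9-C3 and C8-C6. C9-C4, C1-C8 and C3-C6 each drops to a single bond, and C4-C1 rises to a double bond. The inner carbons, C1 and C4, take on no new bond to the dienophile.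

The one group that differs sits on C8: a methyl group in the methyl member and an acetoxy group, attached through its oxygen, in the acetoxy member. That carbon is itself one of the diene's two reacting ends. The product of each member is a cyclohexene, a six-membered carbon ring built from C8, C1, C4, C9, C3 and C6. C9 is its methylene, and the formyl group, the chlorine and the changed group stand on three neighbouring ring carbons.

At 1.0 kcal/mol or less a gap counts as too close to call; the zero of both barriers is the separated molecules; no structure is optimised anew for either level: the geometries are those of B3LYP-D3(BJ)/def2-SVP; all barriers here are electronic energies in the gas phase.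

At B3LYP-D3(BJ)/def2-SVP the calculation gives 11.2 kcal/mol for the methyl member and 11.8 kcal/mol for the acetoxy member: the two lie 0.6 kcal/mol apart, too close to call.

The methyl member comes to a barrier of 15.7 kcal/mol at B3LYP-D3(BJ)/def2-TZVP, the acetoxy member to one of 16.8 kcal/mol: the two lie 1.1 kcal/mol apart, and the methyl member has the lower barrier.

The barriers move by +4.5 kcal/mol for the methyl member and by +5.0 kcal/mol for the acetoxy member between B3LYP-D3(BJ)/def2-SVP and B3LYP-D3(BJ)/def2-TZVP; the acetoxy member's barrier less the methyl member's makes a gap of +0.6 kcal/mol before the change and of +1.1 kcal/mol after, a move of 0.5 kcal/mol.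

With 3,505 pairs of 3,749 reactions of this class counted, 4.1 kcal/mol is the median size of a barrier's move and 0.3 kcal/mol that of a gap's; eight of ten gaps move by 0.7 kcal/mol or less; the order that is called at B3LYP-D3(BJ)/def2-SVP, in 2,051 pairs, stands at B3LYP-D3(BJ)/def2-TZVP in 1,809, is turned round in 2 and is too close to call in 240; this pair is one of those counted.

Turning to a further pair of the class, what the gap is at B3LYP-D3(BJ)/def2-SVP serves as the estimate at B3LYP-D3(BJ)/def2-TZVP, and 0.7 kcal/mol is what eight of ten keep within; a single barrier is another matter: its median move, 4.1 kcal/mol, is at least twice the gap's, 0.3 kcal/mol; these numbers are on the change of level alone, not on how true either level is.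

This pair's own move of the gap, 0.5 kcal/mol, lies within the 0.7 kcal/mol of eight in ten; the order of the two is too close to call at B3LYP-D3(BJ)/def2-SVP and called at B3LYP-D3(BJ)/def2-TZVP, with the methyl member the lower.

How often such an estimate holds was counted on some computed cases of the class; for further cases it may hold less often.

Each member's transition state is the exo one; the endo paths are not compared here.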